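`COC(=O)[C:7](C#N)=[N+:9]=[N-:8].C[C:2]#[C:1]C=O`

The diazo carbon C7 of `COC(=O)[C:7](C#N)=[N+:9]=[N-:8]` carries a methyl ester group and a cyano group, and its third neighbour is N9. That nitrogen stands in the middle of the diazo unit with a formal positive charge, and the terminal N8 has a formal negative charge. The alkyne `C[C:2]#[C:1]C=O` has two different ends: C2 bears a methyl group and C1 bears a formyl group. Neither alkyne carbon carries a hydrogen. The reaction as drawn is `COC(=O)[C:7](C#N)=[N+:9]=[N-:8].C[C:2]#[C:1]C=O>>COC(=O)[C@:7]1(C#N)[N:9]=[N:8][C:1](C=O)=[C:2]1C`. The step drawn here, read from left to right, is a 1,3-dipolar cycloaddition of a diazo compound to an alkyne. Two bonds form, and each joins one end of the diazo unit to one end of the alkyne: C7-C2 links the diazo carbon to the methyl-bearing alkyne carbon, and N8-C1 links the terminal nitrogen to the formyl-bearing alkyne carbon. C7-N9, drawn double in the diazo compound, drops to a single bond, and C2-C1 drops from a triple to a double bond. N9-N8 is drawn as a double bond on both sides of the arrow, and the formal charges on N9 and N8 are absent from the product. At the saddle point the reacting atoms C7, N9, N8, C1 and C2 form a ring of five atoms. The product `COC(=O)[C@:7]1(C#N)[N:9]=[N:8][C:1](C=O)=[C:2]1C` contains a new five-membered ring of three carbons and two nitrogens. C7 is now a saturated ring carbon bearing the ester and cyano groups, drawn as a stereocentre of one configuration. C2 holds its methyl group and C1 its formyl group on the carbon-carbon double bond of the ring, and the two nitrogens are joined by the nitrogen-nitrogen double bond of the ring. The geometries come from B3LYP-D3(BJ)/def2-SVP; the barriers, electronic energies in the gas phase, count from the separated molecules. This step's barrier is 22.7 kcal/mol at M06-2X/def2-TZVP and 20.4 kcal/mol at ωB97M-V/def2-TZVP: it moves by -2.3 kcal/mol. The 226 steps of its class computed alike show -1.9 kcal/mol in the median for that change, eight of ten between -2.4 kcal/mol and -1.4 kcal/mol: this step lies inside that span. A next step of this class computed alike: its barrier at M06-2X/def2-TZVP plus the class's median, give or take 0.5 kcal/mol, is what to expect at ωB97M-V/def2-TZVP: it held in eight of ten or more of these steps. For this step the sum is 20.8 kcal/mol and the barrier at ωB97M-V/def2-TZVP 20.4 kcal/mol: 0.4 kcal/mol apart, within the allowance.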